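`C[c:1]1[n:7][n:8](-c2ccc(C#N)cc2)[c:2](=O)[o:3]1`

In the reactant, a methyl group sits on C1, and a phenyl ring sits on N8, with a cyano group para to the point where that ring is attached. Next to N8 stands C2, which carries a carbonyl oxygen outside the ring. The plain structure is `Cc1nn(-c2ccc(C#N)cc2)c(=O)o1`, and it is built on a five-membered ring of two carbons, two nitrogens and one oxygen. With labels on the reacting atoms it is drawn as `C[c:1]1[n:7][n:8](-c2ccc(C#N)cc2)[c:2](=O)[o:3]1`, and the ring runs from C1 to N7, on to N8, on to C2, on to O3 and back to C1. As drawn, C1 and N7 share a double bond, while every other link in the ring is a single bond. The whole reaction is written `C[c:1]1[n:7][n:8](-c2ccc(C#N)cc2)[c:2](=O)[o:3]1>>C[C:1]#[N+:7][N-:8]c1ccc(C#N)cc1.O=[C:2]=[O:3]`. Two bonds break in this step: C1-O3 breaks and N8-C2 breaks, and the ring opens. C2 departs with its carbonyl oxygen and with O3, and these three atoms make up carbon dioxide, `O=[C:2]=[O:3]`. Within that molecule, C2-O3 rises to a double bond. The other product, `C[C:1]#[N+:7][N-:8]c1ccc(C#N)cc1`, is an open chain in which C1-N7 rises to a triple bond. N7 and N8 stay bonded to each other, with a formal positive charge on N7 and a formal negative charge on N8. The methyl group stays on C1 at one end of the chain, and the phenyl ring stays on N8 at the other end, with its cyano group still para to N8. One reactant molecule thus gives two product molecules, and every atom of the reactant is found in one of them.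

33 reactions that we have computed ourselves make up a card of this reaction's class: each, as drawn, a loss of carbon dioxide from a 1,3,4-oxadiazol-2(3H)-one to a nitrile imine, each with a path that joins its two ends; all of them start from a 1,3,4-oxadiazol-2(3H)-one with a methyl, phenyl or pentafluorophenyl group at position 5 and a carbon-bound group on the nitrogen at position 3; the same holds of this reaction, which is not one of them. The level is ωB97M-V/def2-TZVP//B3LYP-D3(BJ)/def2-SVP in the gas phase, the energies are electronic, and a barrier counts from the minimum at the reactant end of the path. From 57.3 kcal/mol to 60.1 kcal/mol run the middle eight tenths of the card's barriers; their median, 59.2 kcal/mol, is what the card estimates for this reaction. With each member left out in turn, the median of the others misses its barrier by 0.9 kcal/mol on the mean and comes within two kcal/mol for 88% of them. This reaction's calculated barrier is 58.9 kcal/mol. Against the card's middle eight tenths this barrier lies inside the span. The estimate came out 0.3 kcal/mol too high, a miss smaller than the card's mean error of 0.9 kcal/mol. At the saddle point, for C1-O3 eight of ten of the card's reactions have 2.27 Å to 2.46 Å; their median, the estimate, is 2.30 Å, and the calculation gives 2.26 Å, 0.04 Å from it; for N8-C2 eight of ten of the card's reactions have 1.66 Å to 1.78 Å; their median, the estimate, is 1.76 Å, and the calculation gives 1.79 Å, 0.03 Å from it. As judged by how far its bonds have changed, the saddle point is late.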